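What can be said from the drawings alone? On seeing the structures, the forecaster thought of a cycloaddition in which an azide closes a ring with the carbon-carbon double bond of an enal. To fix the names, partner A is `[N-:5]=[N+:6]=[N:7]c1ccc(F)cc1`, which bears N5, N6 and N7, and partner B is `C/[CH:8]=[CH:9]/C=O`, which bears C8 and C9. As drawn, N7 carries the fluorophenyl ring, C9 carries the aldehyde group and C8 carries the methyl group. The bonds N5-C8 and N7-C9 form, and the product is a ring of five atoms made of N5, N6, N7, C9 and C8.

How did the reasoning go from there? The forecaster mistook the unsubstituted end of the azide, N5, for its nucleophilic end, which in an azide is the substituted nitrogen. It reasoned that the empty orbital of the enal should weigh most at the carbon beta to the carbonyl group, C8. The forecaster concluded that this pairing should give the tighter contact at the saddle point, and that N7-C9 would be the longer of the two. In the forecaster's view the aryl group on N7 and the aldehyde group on C9 would keep that second pair apart. On the height of the climb, the forecaster argued that aryl azides should add sluggishly to alkenes of this sort, and that the methyl group on C8 would add something to the cost. It thought the conformation of the enal would cost nothing extra. The forecaster judged that both new contacts would still be long at the saddle point, and it reasoned that the transition state should count as early.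

What has to be known first is the geometry, and whether there is one saddle point to speak of. In the calculation the path runs in one stage, and the saddle point carries a single imaginary frequency of 375i cm-1. The reacting atoms form a ring of five atoms there, with the enal s-trans. How long is the contact at the aryl-bearing nitrogen? The optimised structure has N7-C9 at 2.17 Å at the transition state, against N7-C9 at 1.46 Å at the product end of the path. On this distance, the blind forecast of 2.30 Å for N7-C9 at the transition state was 0.13 Å too long, which counts as a hit. And the contact at the other nitrogen? The same structure shows N5-C8 at 2.00 Å, which ends as N5-C8 at 1.48 Å at the product end of the path. The blind forecast of 2.05 Å for N5-C8 at the transition state was 0.05 Å too long, which counts as a hit.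

A length alone does not say how much bonding is there, so a measure has to be agreed: by bond order is meant the Wiberg bond order in the IAO basis, by charge the IAO charge, at B3LYP-D3(BJ)/def2-SVP. With that measure the saddle point has a bond order of 0.30 for N7-C9 at the transition state and a bond order of 0.44 for N5-C8. What of the bonds already present in the two molecules? The calculation finds a bond order of 1.41 for N7-N6, a bond order of 1.41 for C9-C8 and a bond order of 2.03 for N5-N6. Put as a share of the whole journey, the two forming bonds have made 38% of their change in bond order on average. Where on the path the saddle point lies is then the question, and the blind forecast that the transition state would be early holds: this is an early transition state.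

Which orbitals face each other across the gap? Here the gap from the HOMO of partner A to the LUMO of partner B at B3LYP-D3(BJ)/def2-SVP, 4.7 eV, is smaller than the gap from the HOMO of partner B to the LUMO of partner A at B3LYP-D3(BJ)/def2-SVP, 5.7 eV.

Now the energy, and before any value the convention must be plain: the level is ωB97M-V/def2-TZVP//B3LYP-D3(BJ)/def2-SVP in the gas phase and the energies are given in electronic energy, unless something else is named; a barrier is counted from the complex of the two partners. What does it cost to bring each molecule into shape? Bending the azide takes 24.1 kcal/mol of electronic energy to distort partner A into its transition-state shape at B3LYP-D3(BJ)/def2-SVP in the gas phase. The enal asks for 9.4 kcal/mol of electronic energy to distort partner B into its transition-state shape at B3LYP-D3(BJ)/def2-SVP in the gas phase. What comes back is an electronic interaction energy of -19.9 kcal/mol between the two distorted partners at the transition state at B3LYP-D3(BJ)/def2-SVP in the gas phase. The step ends with a reaction energy of -22.2 kcal/mol in electronic energy between the minima at the two ends of the path at ωB97M-V/def2-TZVP//B3LYP-D3(BJ)/def2-SVP in the gas phase. How high, finally, is the climb from the complex? It comes out as a barrier of 24.7 kcal/mol in electronic energy above the complex of the two partners at ωB97M-V/def2-TZVP//B3LYP-D3(BJ)/def2-SVP in the gas phase. Against that value, the blind forecast of 21.0 kcal/mol for the barrier in electronic energy above the complex of the two partners at ωB97M-V/def2-TZVP//B3LYP-D3(BJ)/def2-SVP in the gas phase was 3.7 kcal/mol too low.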